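A: Look at the reactant side of `C1CC1[C@H]1C[C@H:9]2[CH:6]=[N:2][C@@H:7]1[N:3]=[N:1]2>>C1CC1[C@H]1C[CH:9]=[CH:6][N:2]=[CH:7]1.[N:1]#[N:3]`: a cyclopropyl group sits on the ring carbon bonded to C7, and a methylene group sits on C9 and links to that same carbon.

B: What are C7 and C9 in the drawn skeleton?

A: They are the bridgeheads of a bicyclic skeleton, and three bridges of two atoms each run between them. One bridge is N1 and N3, joined by a double bond. Another is C6 and N2, also joined by a double bond. The third is the methylene carbon and the carbon with the cyclopropyl group.

B: Which bonds must go for the nitrogen bridge to leave?

A: C9 holds N1 and C7 holds N3. Once C9-N1 and N3-C7 break, the bridge leaves as `N#N`.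

B: And what stays behind?

A: `[CH:9]1=[CH:6][N:2]=[CH:7][C@@H](C2CC2)C1` stays, a six-membered ring of C9, C6, N2, C7, the carbon with the cyclopropyl group and the methylene carbon.

B: Where do its double bonds stand?

A: C9-C6 rises to a double bond and C7-N2 rises to a double bond, while N2-C6 drops to a single bond. N1-N3 rises to a triple bond.

B: Does any hydrogen move?

A: No hydrogen moves: C9, C6 and C7 each bear one hydrogen on both sides of the arrow. The cyclopropyl group stays on its carbon, and no atom bears a formal charge on either side.

B: How high is the barrier for this loss of the nitrogen bridge?

A: Energies are electronic, at B3LYP-D3(BJ)/def2-SVP; the barrier is counted from the minimum at the reactant end of the path; each number in a solvent rests on single points at the gas-phase geometries and is set against the gas phase; 0.5 kcal/mol or less counts as about the same. The calculation finds a barrier of 7.9 kcal/mol in the gas phase.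

B: Acetonitrile raises the barrier by 1.9 kcal/mol in the conductor-like model and raises it by 2.5 kcal/mol in SMD.

A: Toluene raises the barrier by 1.0 kcal/mol in the conductor-like model and raises it by 1.3 kcal/mol in SMD.

B: Of the two solvents in the conductor-like model, acetonitrile gives the higher barrier, by 0.9 kcal/mol.

A: Charges are IAO charges.

B: The labelled atoms are, as drawn, the bridgeheads C9 and C7, the ring carbon C6 and the nitrogens N1, N2 and N3, and at them C9-N1 and N3-C7 break, C9-C6 and C7-N2 rise to double bonds, N1-N3 rises to a triple bond and N2-C6 drops to a single bond.

A: Signs aside, the labelled atoms bear about as much charge at the transition state as at the reactant end of the path. In every 100 steps computed alike whose labelled atoms bear about as much charge, signs aside, at the transition state, acetonitrile in the conductor-like model lowers the barrier in 51, raises it in 16 and leaves it about the same in 33: this step belongs to the 16 with the higher barrier; in SMD acetonitrile raises this step's barrier.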